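On the imine side of `[CH:7]#[N+:9][S-:2].C/[CH:8]=[N:4]/c1ccc(Cl)cc1>>C[C@@H:8]1[S:2][N:9]=[CH:7][N:4]1c1ccc(Cl)cc1`, look at what sits at the reacting atoms: C8 carries a methyl group and one hydrogen, and N4 carries a phenyl ring with a chlorine para to that nitrogen. And on the other molecule? C7 carries one hydrogen, N9 stands between C7 and S2 with a formal plus charge, and S2 has a formal minus charge and no further neighbour.

The step drawn here, read from left to right, is a 1,3-dipolar cycloaddition of a nitrile sulfide to an imine.

What do you see on the right? You see one molecule, a five-membered ring holding one sulfur, two nitrogens and two carbons. Which bonds are new? C7-N4 forms, joining the imine nitrogen to the nitrile carbon, and S2-C8 forms, which closes the ring. Which bonds are gone? None of the drawn bonds breaks outright. C7-N9, a triple bond on the left, drops to a double bond. N4-C8, a double bond on the left, drops to a single bond. In the product, N4 has three single bonds, to C7, to C8 and to the chlorophenyl ring. C8 is now a stereocentre, drawn with one definite configuration, and bears S2, N4, the methyl group and its hydrogen. N9 and S2 carry no formal charge on the right.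

Both levels are run on one set of geometries, from B3LYP-D3(BJ)/def2-SVP; the comparison is of electronic energies in the gas phase; reaction energies are differences between the separate, relaxed molecules of the two sides. At B3LYP-D3(BJ)/def2-SVP this step's reaction energy is -44.0 kcal/mol; at B3LYP-D3(BJ)/def2-TZVP it is -40.1 kcal/mol: the reaction energy shifts by +3.9 kcal/mol. In this class, with 69 steps counted, the median shift is +5.1 kcal/mol, with eight of ten between +3.6 kcal/mol and +6.6 kcal/mol; among those counted, this step lies inside that span. Given a further step of the class, the estimate of the reaction energy at B3LYP-D3(BJ)/def2-TZVP is the value at B3LYP-D3(BJ)/def2-SVP plus 5.1 kcal/mol, usually to within 1.5 kcal/mol, that span's farthest reach from its median; such a margin covers the move from one level to the other and says nothing of the error left at the second. Applied to this step, the rule turns -44.0 kcal/mol into -38.9 kcal/mol (plus 5.1 kcal/mol), against -40.1 kcal/mol at B3LYP-D3(BJ)/def2-TZVP, 1.2 kcal/mol away, inside the margin.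

How often such an estimate holds was counted on some computed cases of the class; for further cases it may hold less often.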